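`O=[N+]([O-])c1ccc([C:5]#[N+:1][CH2-:8])cc1.FC(F)[C:3]#[CH:2]>>O=[N+]([O-])c1ccc([C:5]2=[N:1][CH2:8][C:3](C(F)F)=[CH:2]2)cc1`

`[CH:5]#[N+:1][CH2-:8].FC(F)[C:3]#[CH:2]>>FC(F)[C:3]1=[CH:2][CH:5]=[N:1][CH2:8]1`

The pair shown is made of two reactions of a single class: from left to right as drawn, a 1,3-dipolar cycloaddition of a nitrile ylide to an alkyne each time.

The 4-nitrophenyl member and the hydrogen member start from the same alkyne, in which C3 bears a difluoromethyl group and C2 bears a hydrogen atom. Its partner in each reaction is a nitrile ylide built on the chain C5, N1, C8. There, C5 is triply bonded to N1, which carries a formal positive charge, and C8 is a methylene end with a formal negative charge. The left-hand side of each reaction thus holds two separate molecules. The right-hand side holds one molecule with a five-membered ring. The atoms of that ring are C5, N1, C8, C3 and C2. C5-C2 and C8-C3 are the new bonds: the right-hand side has them, the left-hand side has neither. No bond is gone as drawn. C2-C3 drops to a double bond, the triple bond between the carbon and the nitrogen of the ylide is a double bond on the right-hand side, and the formal charges are gone.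

The one group that is changed stands on C5. In the 4-nitrophenyl member it is a benzene ring joined to C5 through one ring carbon, with the nitro group at the para position of that ring, further off from the atoms whose bonds change. In the hydrogen member it is a hydrogen atom. On the left-hand side the group sits on the ylide carbon C5; on the right-hand side it sits on the ring atom C5, which is doubly bonded to N1 and singly bonded to C2.

Only the kind of energy changes; level and medium stay B3LYP-D3(BJ)/def2-SVP and the gas phase; which member has the lower, that is the more negative, reaction energy is said only for differences above 1.0 kcal/mol; the same structures, optimised at B3LYP-D3(BJ)/def2-SVP, are used for both kinds of energy, and the harmonic frequencies come from that level; one definition serves both members: right-hand side less left-hand side, taken between the separate, relaxed molecules of the two sides; in the free energies the temperature is 298.15 K and each molecule is an ideal gas at 1 atm; two molecules end as one in both reactions: translation and rotation are given up for vibration, a loss of entropy that the free energy counts and the electronic energy does not.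

The reaction energies in electronic energy are -99.1 kcal/mol (the 4-nitrophenyl member) and -98.0 kcal/mol (the hydrogen member), so that the 4-nitrophenyl member lies 1.1 kcal/mol lower.

In free energy the reaction energy of the 4-nitrophenyl member is -79.8 kcal/mol and that of the hydrogen member -79.2 kcal/mol: too close to call, the difference being 0.6 kcal/mol.

Subtracting the 4-nitrophenyl member's reaction energy from the hydrogen member's gives the energy of a formal exchange: the hydrogen member's reaction forwards, the 4-nitrophenyl member's backwards.

The shifts from electronic energy to free energy are +19.3 kcal/mol (the 4-nitrophenyl member) and +18.8 kcal/mol (the hydrogen member): the difference goes from +1.1 kcal/mol to +0.6 kcal/mol, a change of 0.5 kcal/mol.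

The count for this class covers 175 pairs built from 187 reactions: the median sizes are 19.3 kcal/mol for the shift of a reaction energy and 0.4 kcal/mol for the change of a difference; in eight pairs out of ten the change stays at 0.8 kcal/mol or less; 99 pairs can be ranked in electronic energy, and in free energy the ranking is unchanged in 82, reversed in none and lost, as too close, in 17; this pair was itself counted.

On a further pair from this class, the difference in electronic energy serves as the estimate in free energy, to within 0.8 kcal/mol eight times out of ten; of the 99 ranked pairs the ranking survives in 82; for a single reaction energy the median shift is 19.3 kcal/mol, two times the difference's 0.4 kcal/mol or more; the 0.8 kcal/mol reflects how the differences scatter, not how accurate the harmonic treatment is.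

This pair: a change of 0.5 kcal/mol in the difference, within the 0.8 kcal/mol that covers eight pairs in ten; the ranking that can be given in electronic energy, with the 4-nitrophenyl member lower, is too close to call in free energy.

How often such an estimate holds was counted on some computed cases of the class; for further cases it may hold less often.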